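The forecaster saw the drawn structures, the bonds that change, the level, the medium and the question asked, and it saw no number from the calculation. A synthetic chemist starts from the same drawing: `C[N+:3](=[CH2:7])[N-:9]C(=O)C(F)(F)F.CO/[CH:2]=[CH:8]/C>>CO[C@H:2]1[N:9](C(=O)C(F)(F)F)[N:3](C)[CH2:7][C@@H:8]1C`. As drawn, from left to right, this step is a 1,3-dipolar cycloaddition of an azomethine imine to an alkene. Partner A is `[CH2:7]=[N+:3](C)[N-:9]C(=O)C(F)(F)F`, which bears N3, C7 and N9, and partner B is `C/[CH:8]=[CH:2]/OC`, which bears C2 and C8.

Reading the drawing is the easy part. In partner A, N3 carries the formal plus charge, a methyl group and the methylene end C7, while N9 carries the formal minus charge and the trifluoroacetyl group. In partner B, C2 carries the methoxy group and C8 carries the methyl group. Two bonds form, C7-C8 and N9-C2, while C7-N3 and C8-C2 each drop to a single bond. The product `CO[C@@H]1[C@@H](C)CN(C)N1C(=O)C(F)(F)F` contains a five-membered ring with two neighbouring nitrogens.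

From the structures the forecaster reasoned that the trifluoroacetyl group would drain electron density from partner A and make C7 a good electrophile. It reasoned that the oxygen on C2 would push density onto C8. One would then expect C8 to reach toward C7, and the forecaster argued that N9 would capture C2 as C2 turned carbocation-like. The forecaster expected C7-C8 to be fairly advanced at the transition state. It expected N9-C2 to lag, since the methoxy group should steady C2 and C2 should need little help from N9 until late. The forecaster judged the electronic match between the two partners to be good, and it concluded that the barrier above their complex should be easy to clear. The forecaster concluded that both bonds would still be long at the saddle point and that the transition state should be early.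

Now to the optimised structure, which is what a bench chemist would want to look at next. The saddle point has a single imaginary frequency of 448i cm-1. The path has a single stage.

Take the new carbon-carbon bond. The optimised structure has C7-C8 at 1.98 Å at the transition state, set against C7-C8 at 1.54 Å at the product end of the path. The blind forecast of 2.15 Å for C7-C8 at the transition state came out 0.17 Å too long.

The new carbon-nitrogen bond comes next, with N9-C2 at 2.70 Å, set against N9-C2 at 1.48 Å at the product end of the path. The blind forecast of 2.50 Å for N9-C2 at the transition state came out 0.20 Å too short.

Lengths alone give a rough view, so bond orders come in here. For these, the charges are IAO charges and the bond orders are of Wiberg's kind, in the IAO basis, at B3LYP-D3(BJ)/def2-SVP. The saddle point carries a C7-C8 bond order of 0.51 at the transition state and an N9-C2 bond order of 0.13. The two bonds drawn double in the partners stand at a C7-N3 bond order of 1.30 and a C8-C2 bond order of 1.37. C7-C8 has made 52% of its change in bond order, and N9-C2 has made 13% of its change in bond order. On average the two forming bonds stand at 32% of their change in bond order, with a synchronicity of 0.41 at the transition state. The motion over the barrier tells the same kind of thing in another way: C7-C8 makes up 94% of the stretching of the two forming bonds in the imaginary mode, and N9-C2 makes up 6% of the stretching of the two forming bonds in the imaginary mode. Along the path C7-C8 changes before N9-C2. As for where the saddle point stands on the path, the blind forecast that the transition state would be early holds: the saddle point is early.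

That leaves the question any chemist planning a reaction asks: how high is the climb? The level is ωB97M-V/def2-TZVP//B3LYP-D3(BJ)/def2-SVP in the gas phase, the energies are given in electronic energy and a barrier is counted from the complex of the two partners, unless something else is named. The transition state computed for this step is the endo one; the exo one lies lower in energy. Endo and exo go by the alkene's methyl group here, and not by its ether group. The frontier orbitals come in first. Partner B brings the HOMO of partner B at -6.0 eV at B3LYP-D3(BJ)/def2-SVP, and partner A brings the LUMO of partner A at -2.2 eV at B3LYP-D3(BJ)/def2-SVP. The gap from the HOMO of partner B to the LUMO of partner A at B3LYP-D3(BJ)/def2-SVP, 3.7 eV, is smaller than the gap from the HOMO of partner A to the LUMO of partner B at B3LYP-D3(BJ)/def2-SVP, 8.0 eV.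

Getting the partners into shape has its price. Partner A needs 17.8 kcal/mol of electronic energy to distort partner A into its transition-state shape at B3LYP-D3(BJ)/def2-SVP in the gas phase. Partner B needs 10.8 kcal/mol of electronic energy to distort partner B into its transition-state shape at B3LYP-D3(BJ)/def2-SVP in the gas phase. Once bent, the pair meets with an electronic interaction energy of -26.1 kcal/mol between the two distorted partners at the transition state at B3LYP-D3(BJ)/def2-SVP in the gas phase. The 17.8 kcal/mol of electronic energy to distort partner A, the 10.8 kcal/mol of electronic energy to distort partner B and the electronic interaction energy of -26.1 kcal/mol between them add up to the barrier of 2.5 kcal/mol in electronic energy above the separated molecules at B3LYP-D3(BJ)/def2-SVP in the gas phase.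

The ring closure itself comes with a reaction energy of -33.6 kcal/mol at ωB97M-V/def2-TZVP//B3LYP-D3(BJ)/def2-SVP in the gas phase, in electronic energy, between the minima at the two ends of the path. For the climb, the calculation gives a barrier of 15.7 kcal/mol at ωB97M-V/def2-TZVP//B3LYP-D3(BJ)/def2-SVP in the gas phase, in electronic energy, above the complex of the two partners. The blind forecast of 11.0 kcal/mol for the barrier in electronic energy above the complex of the two partners at ωB97M-V/def2-TZVP//B3LYP-D3(BJ)/def2-SVP in the gas phase came out 4.7 kcal/mol too low.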